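Here is the step as drawn: `[cH:9]1[cH:5][n:8][n:2][cH:6][n:3]1.CC/[CH:1]=[CH:7]/C>>CC[C@@H:1]1[C@H:5]2[CH:9]=[N:3][C@H:6]([N:2]=[N:8]2)[C@H:7]1C`. Start with the atoms that react. On the ring, C5 and C6 each carry one hydrogen and no other group. C5 has N8 and C9 as neighbours. C6 sits between N2 and N3, so it is flanked by two nitrogens. On the alkene, C1 carries an ethyl group and C7 carries a methyl group, and each of the two also keeps one hydrogen.

Two bonds form, C5-C1 and C6-C7. In the product C5 and C6 are joined by three bridges of two atoms each: N8 and N2, C9 and N3, C1 and C7. As drawn, N8-N2 rises to a double bond, C9-N3 rises to a double bond, and C1-C7 drops to a single bond. The step drawn here, read from left to right, is a Diels-Alder reaction of an azine with an alkene.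

The saddle point of this step and the minima on both sides were optimised at B3LYP-D3(BJ)/def2-SVP in the gas phase, and each other level is a single point on those same structures. A barrier for this step is always a barrier at some level. How far does the number differ from one level to the next? Which levels give a figure above that of the geometry's own level, and which below? How high is the barrier at each, and what does the reaction energy come to?

The setting, unless another is named: electronic energy, B3LYP-D3(BJ)/def2-SVP, the gas phase; a barrier is measured from the separated molecules.

Start with a level on the same basis set: going from B3LYP-D3(BJ)/def2-SVP to B3LYP/def2-SVP//B3LYP-D3(BJ)/def2-SVP, in electronic energy in the gas phase, raises the barrier, counted from the separated molecules, by 10.7 kcal/mol. Next comes a second basis set: going from B3LYP-D3(BJ)/def2-SVP to B3LYP-D3(BJ)/6-31G(d)//B3LYP-D3(BJ)/def2-SVP, in electronic energy in the gas phase, moves the barrier, counted from the separated molecules, by 0.6 kcal/mol, which counts as about the same. Then a different functional on the first basis set: going from B3LYP-D3(BJ)/def2-SVP to PBE0-D3(BJ)/def2-SVP//B3LYP-D3(BJ)/def2-SVP, in electronic energy in the gas phase, lowers the barrier, counted from the separated molecules, by 3.4 kcal/mol. The last of the four is another functional again: going from B3LYP-D3(BJ)/def2-SVP to ωB97X-D/def2-SVP//B3LYP-D3(BJ)/def2-SVP, in electronic energy in the gas phase, raises the barrier, counted from the separated molecules, by 2.6 kcal/mol.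

Now the barriers themselves, in the same order. Level after level on the same structures (the saddle point and the minima on both sides, from B3LYP-D3(BJ)/def2-SVP), the barrier in electronic energy above the separated molecules in the gas phase reads 16.4 kcal/mol at B3LYP-D3(BJ)/def2-SVP, 27.1 kcal/mol at B3LYP/def2-SVP, 15.8 kcal/mol at B3LYP-D3(BJ)/6-31G(d), 13.0 kcal/mol at PBE0-D3(BJ)/def2-SVP and 19.0 kcal/mol at ωB97X-D/def2-SVP.

Now the step as a whole, from the ring and the alkene to the bridged product, in that order of levels again. It has a reaction energy between the separate, relaxed molecules of the two sides, in electronic energy at B3LYP-D3(BJ)/def2-SVP in the gas phase that comes to -15.3 kcal/mol. Next stands a reaction energy between the separate, relaxed molecules of the two sides, in electronic energy at B3LYP/def2-SVP//B3LYP-D3(BJ)/def2-SVP in the gas phase that comes to -5.1 kcal/mol. Then comes a reaction energy between the separate, relaxed molecules of the two sides, in electronic energy at B3LYP-D3(BJ)/6-31G(d)//B3LYP-D3(BJ)/def2-SVP in the gas phase that comes to -16.3 kcal/mol. After that stands a reaction energy between the separate, relaxed molecules of the two sides, in electronic energy at PBE0-D3(BJ)/def2-SVP//B3LYP-D3(BJ)/def2-SVP in the gas phase that comes to -24.7 kcal/mol. The series closes with a reaction energy between the separate, relaxed molecules of the two sides, in electronic energy at ωB97X-D/def2-SVP//B3LYP-D3(BJ)/def2-SVP in the gas phase that comes to -21.4 kcal/mol.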